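`F[C:2]([CH:10]=[C:8]=[O:4])=[O:1].C1C[C:3](=[O:7])C1>>F[C:2]1=[CH:10][C:8](=[O:4])[O:7][C:3]2(CCC2)[O:1]1`

`FC(F)(F)[C:2]([CH:10]=[C:8]=[O:4])=[O:1].C1C[C:3](=[O:7])C1>>FC(F)(F)[C:2]1=[CH:10][C:8](=[O:4])[O:7][C:3]2(CCC2)[O:1]1`

The pair shown is made of two reactions of a single class: from left to right as drawn, a [4+2] cycloaddition of an alpha-oxoketene with a carbonyl compound to a 1,3-dioxin-4-one each time.

The two reactions differ at one spot: the fluoro member has a fluorine on C2, and the trifluoromethyl member has a trifluoromethyl group there. On the left-hand side of each reaction stand two separate molecules. One is the ketene, in which C2 carries the carbonyl oxygen O1 and is joined to C10, a carbon with one hydrogen; C10 is doubly bonded to C8, which is doubly bonded to O4. The other, common to both members, is cyclobutanone, in which C3 of the four-membered carbon ring is doubly bonded to O7. On the right-hand side stands one molecule with a six-membered ring of O1, C2, C10, C8, O7 and C3, and C3 is also a member of the four-membered ring. Two bonds form: O1-C3 and C8-O7. No bond is lost outright, but three double bonds drop to single bonds: O1-C2, C3-O7 and C10-C8. C2-C10 rises to a double bond. The changed group sits directly on C2 on both sides of each reaction, and C2 is itself an atom whose bonds change, as the end of both O1-C2 and C2-C10.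

In the solvent model no structure is relaxed again: reactants and products stand as optimised in the gas phase; a reaction energy is, for both members, the difference between the separate, relaxed molecules of the two sides, left-hand side subtracted from right-hand side; lower means more negative or less positive, and a lower member is named only where the two differ by more than 1.0 kcal/mol; neither the kind of energy nor the level changes: each number is an electronic reaction energy at B3LYP-D3(BJ)/def2-SVP.

In the gas phase the reaction energy of the fluoro member is -17.3 kcal/mol and that of the trifluoromethyl member -29.9 kcal/mol: the trifluoromethyl member is lower in reaction energy by 12.6 kcal/mol.

Taken in a conductor-like polarizable continuum model of toluene, the reaction energy is -15.8 kcal/mol in the fluoro member's case and -28.4 kcal/mol in the trifluoromethyl member's: the trifluoromethyl member is lower in reaction energy by 12.6 kcal/mol.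

Subtracting the fluoro member's reaction energy from the trifluoromethyl member's gives the energy of a formal exchange: the trifluoromethyl member's reaction forwards, the fluoro member's backwards.

From the gas phase to the conductor-like model of toluene, +1.5 kcal/mol is the shift of the fluoro member's reaction energy and +1.5 kcal/mol that of the trifluoromethyl member's; the difference is -12.6 kcal/mol both times: unchanged to the tenth.

For 824 pairs from 468 reactions of the class, one reaction energy shifts by 0.9 kcal/mol and a pair's difference by 0.3 kcal/mol (median sizes); in eight pairs out of ten the difference changes by 0.6 kcal/mol at most; ranking is possible in the gas phase for 551 pairs: in the conductor-like model of toluene the ranking comes out the same in 524, opposite in none, too close to call in 27; that count includes this pair.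

For a pair of the class that was not counted, no correction is applied: the difference in the gas phase is taken over in the conductor-like model of toluene, and eight times out of ten that misses by 0.6 kcal/mol or less; in 524 of the 551 ranked pairs the lower member stays the same; one reaction energy alone shifts by 0.9 kcal/mol in the median, at least double the 0.3 kcal/mol of a difference; what is measured is the change of medium, not the error of the continuum model.

In this pair the difference is the same to the tenth at both settings, within the rule's 0.6 kcal/mol; in the gas phase as in the conductor-like model of toluene, the lower reaction energy belongs to the trifluoromethyl member.

How often such an estimate holds was counted on some computed cases of the class; for further cases it may hold less often.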